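Which bonds have to be made and which broken when `[F:5][C:7][F:4].FC(F)(F)[C:3]#[C:8]c1ccc(Cl)cc1>>FC(F)(F)[C:3]1=[C:8](c2ccc(Cl)cc2)[C@:7]1([F:5])[F:4]` is read from left to right, and what does the drawing place at the reacting atoms? As drawn, from left to right, this step is an addition of a singlet carbene to an alkyne (a cyclopropene forms).

Two bonds have to be made, C7-C3 and C7-C8, and C7 is one end of each. As drawn, no bond is broken outright: C3-C8 is a triple bond on the left and a double bond on the right. The carbene is difluorocarbene, a neutral carbon, C7, with two bonds, to F5 and F4, and no other substituent. The alkyne has C3 and C8 as its two triple-bonded carbons, neither of them with a hydrogen. C3 bears a trifluoromethyl group. C8 bears a benzene ring that has a chlorine atom para to C8. C3 and C8 each have two neighbours in the alkyne and three in the product, with C7 as the new neighbour of each. In the product, C3, C7 and C8 make up a three-membered ring, and C3-C8 is the double bond of that ring. C7 now has four bonds, to C3, C8, F5 and F4, and it is the one saturated carbon of the ring. The product holds every atom of the two reactants.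

As its zero a barrier has the separated molecules; the level is B3LYP-D3(BJ)/def2-SVP throughout, and the kind of energy is electronic; no structure was relaxed in a solvent model: each such model acts on the gas-phase geometries as they are. This step's barrier is 5.6 kcal/mol in the gas phase and 6.6 kcal/mol in a conductor-like polarizable continuum model of toluene: a change of +1.0 kcal/mol. Looking at all 101 counted steps of this class, a median shift of +0.7 kcal/mol is found, and a span of +0.5 kcal/mol to +1.0 kcal/mol for eight of ten; this step belongs to those counted and lies at the upper edge of that span. When a further step of the class is taken up, the estimate of the barrier in the conductor-like model of toluene is the value in the gas phase plus 0.7 kcal/mol, in most cases within 0.3 kcal/mol, the span's greatest distance from the median; that margin is on the change of medium alone. For the step at hand, 5.6 kcal/mol plus 0.7 kcal/mol gives 6.3 kcal/mol; in the conductor-like model of toluene the calculation finds 6.6 kcal/mol, a distance of 0.3 kcal/mol, inside the margin; with nothing added the gap would be 1.0 kcal/mol.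

How often such an estimate holds was counted on some computed cases of the class; for further cases it may hold less often.

With the geometries unchanged, a better level, ωB97M-V/def2-TZVP, gives this step a gas-phase barrier of 12.9 kcal/mol.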